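`C[C:9]1=[C:1](C(F)(F)F)[C@H:3]2[C:10](=O)[O:8][C@@H:5]1[C:4](C(F)(F)F)=[CH:6]2`

A: C3 and C5 each carry one hydrogen, and a bridge of the carbonyl carbon C10 and the oxygen O8 joins them. One trifluoromethyl group sits on C1, beside C3. The other sits on C4, beside C5, and a methyl group sits on C9, also beside C5. The step as drawn is `C[C:9]1=[C:1](C(F)(F)F)[C@H:3]2[C:10](=O)[O:8][C@@H:5]1[C:4](C(F)(F)F)=[CH:6]2>>O=[C:10]=[O:8].C[c:9]1[cH:5][c:4](C(F)(F)F)[cH:6][cH:3][c:1]1C(F)(F)F`.

B: What does that make it?

A: The step drawn here, read from left to right, is a retro-Diels-Alder loss of carbon dioxide from the bicyclic adduct of a 2-pyrone and an alkyne.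

B: Which bonds go?

A: C3-C10 and C5-O8 break. C1, C3, C6, C4, C5 and C9 end up as the benzene ring of the product.

B: From the structures alone, what would one expect?

A: The forecaster reasoned that the departing molecule is very stable and that the benzene ring starts to develop on the way to the saddle point. It expected a barrier below that of an all-hydrocarbon fragmentation. The forecaster argued that forming the ring would outweigh the loss of two sigma bonds. It expected the step to release energy overall.

B: How high is the climb?

A: What follows is electronic energy at ωB97M-V/def2-TZVP on geometries from B3LYP-D3(BJ)/def2-SVP in the gas phase wherever nothing else is named, with each barrier counted from the reactant at its lowest located minimum. The calculation gives a 22.7 kcal/mol barrier in electronic energy above the reactant at its lowest located minimum at ωB97M-V/def2-TZVP//B3LYP-D3(BJ)/def2-SVP in the gas phase. The blind forecast of 24.0 kcal/mol for the barrier in electronic energy above the reactant at its lowest located minimum at ωB97M-V/def2-TZVP//B3LYP-D3(BJ)/def2-SVP in the gas phase lies 1.3 kcal/mol over the calculated value and counts as a hit.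

B: Which kind of energy comes next?

A: Zero-point energy, the vibrational energy a molecule keeps even in its lowest state. That term yields a 20.6 kcal/mol barrier in electronic energy with zero-point energy above the reactant at its lowest located minimum at ωB97M-V/def2-TZVP//B3LYP-D3(BJ)/def2-SVP in the gas phase.

B: And enthalpy?

A: Here the saddle point stands at a 20.9 kcal/mol barrier in enthalpy above the reactant at its lowest located minimum at ωB97M-V/def2-TZVP//B3LYP-D3(BJ)/def2-SVP in the gas phase.

B: Free energy?

A: The harmonic treatment comes to a 20.3 kcal/mol barrier in free energy (harmonic, 1 atm) above the reactant at its lowest located minimum at ωB97M-V/def2-TZVP//B3LYP-D3(BJ)/def2-SVP in the gas phase. Treating the low modes separately brings a 20.3 kcal/mol barrier in free energy (low modes after Grimme, 1 atm) above the reactant at its lowest located minimum at ωB97M-V/def2-TZVP//B3LYP-D3(BJ)/def2-SVP in the gas phase.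

B: And the other standard state?

A: The harmonic figure there is a 20.3 kcal/mol barrier in free energy (harmonic, 1 M) above the reactant at its lowest located minimum at ωB97M-V/def2-TZVP//B3LYP-D3(BJ)/def2-SVP in the gas phase. Its partner with the treated low modes is a 20.3 kcal/mol barrier in free energy (low modes after Grimme, 1 M) above the reactant at its lowest located minimum at ωB97M-V/def2-TZVP//B3LYP-D3(BJ)/def2-SVP in the gas phase.

B: Now the same geometries at other levels.

A: With the saddle point and the minima on both sides kept as optimised at B3LYP-D3(BJ)/def2-SVP, the barrier in electronic energy above the reactant at its lowest located minimum in the gas phase comes to 18.1 kcal/mol at B3LYP-D3(BJ)/def2-SVP, 23.6 kcal/mol at M06-2X/6-31G(d), 22.9 kcal/mol at M06-2X/def2-TZVP, 21.8 kcal/mol at ωB97X-D/def2-TZVP and 22.7 kcal/mol at ωB97M-V/def2-TZVP.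

B: And each one against the level of the geometry?

A: Set against B3LYP-D3(BJ)/def2-SVP, M06-2X/6-31G(d)//B3LYP-D3(BJ)/def2-SVP raises the barrier, counted from the reactant at its lowest located minimum, by 5.5 kcal/mol, both in electronic energy in the gas phase. Next, set against B3LYP-D3(BJ)/def2-SVP, M06-2X/def2-TZVP//B3LYP-D3(BJ)/def2-SVP raises the barrier, counted from the reactant at its lowest located minimum, by 4.8 kcal/mol, both in electronic energy in the gas phase. Then, set against B3LYP-D3(BJ)/def2-SVP, ωB97X-D/def2-TZVP//B3LYP-D3(BJ)/def2-SVP raises the barrier, counted from the reactant at its lowest located minimum, by 3.7 kcal/mol, both in electronic energy in the gas phase.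

B: Where does the step lead?

A: The path ends on a reaction energy in electronic energy between the minima at the two ends of the path at ωB97M-V/def2-TZVP//B3LYP-D3(BJ)/def2-SVP in the gas phase that comes to -46.4 kcal/mol. The geometry's own level has a reaction energy in electronic energy between the minima at the two ends of the path at B3LYP-D3(BJ)/def2-SVP in the gas phase that comes to -51.5 kcal/mol.

B: And with the molecules apart?

A: That count brings a reaction energy in electronic energy between the separate, relaxed molecules of the two sides at ωB97M-V/def2-TZVP//B3LYP-D3(BJ)/def2-SVP in the gas phase that comes to -43.0 kcal/mol. The blind forecast of -32.0 kcal/mol for the reaction energy in electronic energy between the separate, relaxed molecules of the two sides at ωB97M-V/def2-TZVP//B3LYP-D3(BJ)/def2-SVP in the gas phase lies 11.0 kcal/mol over the calculated value.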